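Question: how high is the barrier of the cycloaddition `Cl[C:8]1=[CH:9]C[CH:6]=[CH:7]1.COC(=O)[CH:3]=[CH2:2]>>COC(=O)[C@H:3]1[C@@H:9]2C[C@@H:6]([CH:7]=[C:8]2Cl)[CH2:2]1`, and how does the number depend on the level at which the energy is evaluated?

At the saddle point the reacting atoms C2, C3, C9, C8, C7 and C6 form a ring of six atoms, in the endo arrangement with the ester carbonyl group s-cis to the C3-C2 double bond. The diene `Cl[C:8]1=[CH:9]C[CH:6]=[CH:7]1` carries chlorine on C8, and its two double bonds are C9-C8 and C7-C6. The alkene `[CH2:2]=[CH:3]C(=O)OC` carries the ester group on C3, and C2 is its methylene end. Two bonds form: C9-C3 and C6-C2. C9-C8, C7-C6 and C3-C2 each drop to a single bond, and C8-C7 rises to a double bond. The product `COC(=O)[C@@H:3]1[CH2:2][C@@H:6]2[CH:7]=[C:8](Cl)[C@H:9]1C2` is bicyclic, with the chlorine still on C8 beside the new double bond.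

The saddle point and the minima on both sides were optimised at B3LYP-D3(BJ)/def2-SVP in the gas phase; each further level is a single point on those structures. What does the climb cost at the geometry's own level, and what do the two further levels make of it? On conventions, barriers are counted from the separated molecules; unless something else is named they are given in electronic energy, in the gas phase, at B3LYP-D3(BJ)/def2-SVP. For the geometry's own level the calculation gives a barrier of 6.3 kcal/mol in electronic energy above the separated molecules at B3LYP-D3(BJ)/def2-SVP in the gas phase. The step then ends with a reaction energy of -30.5 kcal/mol in electronic energy between the separate, relaxed molecules of the two sides at B3LYP-D3(BJ)/def2-SVP in the gas phase.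

Next comes the level with the triple-zeta basis set, where the computed value is a barrier of 11.2 kcal/mol in electronic energy above the separated molecules at B3LYP-D3(BJ)/def2-TZVP//B3LYP-D3(BJ)/def2-SVP in the gas phase. As for the shift, set against B3LYP-D3(BJ)/def2-SVP, B3LYP-D3(BJ)/def2-TZVP//B3LYP-D3(BJ)/def2-SVP raises the barrier, counted from the separated molecules, by 5.0 kcal/mol, both in electronic energy in the gas phase. Its companion for the whole step is a reaction energy of -22.4 kcal/mol in electronic energy between the separate, relaxed molecules of the two sides at B3LYP-D3(BJ)/def2-TZVP//B3LYP-D3(BJ)/def2-SVP in the gas phase.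

The remaining level yields a barrier of 17.8 kcal/mol in electronic energy above the separated molecules at B3LYP/6-31G(d)//B3LYP-D3(BJ)/def2-SVP in the gas phase. For the whole step it has a reaction energy of -20.3 kcal/mol in electronic energy between the separate, relaxed molecules of the two sides at B3LYP/6-31G(d)//B3LYP-D3(BJ)/def2-SVP in the gas phase. As for its shift, set against B3LYP-D3(BJ)/def2-SVP, B3LYP/6-31G(d)//B3LYP-D3(BJ)/def2-SVP raises the barrier, counted from the separated molecules, by 11.5 kcal/mol, both in electronic energy in the gas phase. Outside that comparison, ωB97M-V/def2-TZVP, which benchmarks usually find more accurate, gives this step a barrier of 12.6 kcal/mol and a reaction energy of -31.7 kcal/mol on the same geometries.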